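`C/[N+:9]([O-:6])=[CH:4]/c1ccccc1Cl.c1coc([C:1]#[CH:5])c1`

Two bonds have to be made, C4-C1 and O6-C5, in the step `C/[N+:9]([O-:6])=[CH:4]/c1ccccc1Cl.c1coc([C:1]#[CH:5])c1>>C[N:9]1[O:6][CH:5]=[C:1](c2ccco2)[C@@H:4]1c1ccccc1Cl`. None of the drawn bonds breaks outright, yet C4-N9 drops to a single bond, and C1-C5, a triple bond in the alkyne, is a double bond in the product. In the nitrone, N9 carries the methyl group and the formally negative O6, and C4 carries the chlorophenyl ring. In the alkyne, C1 carries the furan ring and C5 carries only hydrogen. The new bonds join O6 to C5 and C4 to C1, so a ring of five atoms closes through N9, O6, C5, C1 and C4, with the furan ring on C1 and the chlorophenyl ring on C4. The step drawn here, read from left to right, is a 1,3-dipolar cycloaddition of a nitrone to an alkyne. The saddle point and the minima on both sides were optimised at B3LYP-D3(BJ)/def2-SVP in the gas phase, and at the saddle point the reacting atoms form a ring of five atoms. Every other level is a single point on those geometries. How high is the barrier to this saddle point, what is the reaction energy, and how far do these numbers differ from level to level? Unless the sentence names something else, read every energy as electronic energy at B3LYP-D3(BJ)/def2-SVP in the gas phase and every barrier as measured from the separated molecules. The calculation assigns the step a barrier of 8.2 kcal/mol at B3LYP-D3(BJ)/def2-SVP in the gas phase, in electronic energy, above the separated molecules. For the step as a whole it returns a reaction energy of -48.0 kcal/mol at B3LYP-D3(BJ)/def2-SVP in the gas phase, in electronic energy, between the separate, relaxed molecules of the two sides. The remaining levels now come in turn, beginning with B3LYP/6-31G(d). Its single points yield a barrier of 19.7 kcal/mol at B3LYP/6-31G(d)//B3LYP-D3(BJ)/def2-SVP in the gas phase, in electronic energy, above the separated molecules. The same single points provide a reaction energy of -39.5 kcal/mol at B3LYP/6-31G(d)//B3LYP-D3(BJ)/def2-SVP in the gas phase, in electronic energy, between the separate, relaxed molecules of the two sides. With B3LYP-D3(BJ)/def2-SVP as the reference, B3LYP/6-31G(d)//B3LYP-D3(BJ)/def2-SVP gives a barrier, counted from the separated molecules, that is 11.5 kcal/mol higher, in electronic energy in the gas phase. Next in line is M06-2X/def2-TZVP. Single points there yield a barrier of 14.6 kcal/mol at M06-2X/def2-TZVP//B3LYP-D3(BJ)/def2-SVP in the gas phase, in electronic energy, above the separated molecules. For the whole step they provide a reaction energy of -46.4 kcal/mol at M06-2X/def2-TZVP//B3LYP-D3(BJ)/def2-SVP in the gas phase, in electronic energy, between the separate, relaxed molecules of the two sides. With B3LYP-D3(BJ)/def2-SVP as the reference, M06-2X/def2-TZVP//B3LYP-D3(BJ)/def2-SVP gives a barrier, counted from the separated molecules, that is 6.4 kcal/mol higher, in electronic energy in the gas phase. The final level is ωB97X-D/6-311+G(d,p). Its single points yield a barrier of 14.3 kcal/mol at ωB97X-D/6-311+G(d,p)//B3LYP-D3(BJ)/def2-SVP in the gas phase, in electronic energy, above the separated molecules. For the whole step they provide a reaction energy of -48.3 kcal/mol at ωB97X-D/6-311+G(d,p)//B3LYP-D3(BJ)/def2-SVP in the gas phase, in electronic energy, between the separate, relaxed molecules of the two sides. With B3LYP-D3(BJ)/def2-SVP as the reference, ωB97X-D/6-311+G(d,p)//B3LYP-D3(BJ)/def2-SVP gives a barrier, counted from the separated molecules, that is 6.1 kcal/mol higher, in electronic energy in the gas phase.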